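Student: What does the barrier of this step come to in two kinds of calculation, and what do I allow for on a next step of its class?

Tutor: Begin with what the drawing puts on and next to the reacting atoms: `C/[N+:6]([O-:2])=[CH:8]/c1ccc(Cl)cc1.C/[CH:1]=[CH:3]/C=O>>C[N:6]1[O:2][C@H:1](C)[C@@H:3](C=O)[C@H:8]1c1ccc(Cl)cc1`. As drawn, from left to right, this step is a 1,3-dipolar cycloaddition of a nitrone to an alkene.

In the first molecule, `C/[N+:6]([O-:2])=[CH:8]/c1ccc(Cl)cc1`, N6 carries a formal positive charge, a methyl group and O2, and O2 carries the formal negative charge. N6 is double-bonded to C8, and C8 bears one hydrogen and a para-chlorophenyl ring. In the second molecule, `C/[CH:1]=[CH:3]/C=O`, C1 and C3 share the double bond, drawn trans. C1 bears one hydrogen and a methyl group. C3 bears one hydrogen and an aldehyde group, so a carbonyl stands right next to this reacting carbon.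

Now the changes. Two bonds form. C8-C3 is a new bond from the carbon of the nitrone to the alkene carbon that bears the aldehyde group, and O2-C1 is a new bond from the nitrone oxygen to the alkene carbon that bears the methyl group. C8-N6 drops to a single bond, and C3-C1 drops to a single bond. At the saddle point the reacting atoms form a ring of five atoms, and the structure there is exo, with the aldehyde carbonyl s-trans to the reacting C3-C1 double bond.

The product, `C[N:6]1[O:2][C@H:1](C)[C@@H:3](C=O)[C@H:8]1c1ccc(Cl)cc1`, has a new five-membered ring of N6, O2, C1, C3 and C8, with no formal charge on N6 or O2. C1 now bears O2 beside its methyl group, C3 bears C8 beside its aldehyde group, and C8 bears C3 beside its para-chlorophenyl ring; each of these three carbons is drawn with a defined configuration.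

Geometries from B3LYP-D3(BJ)/def2-SVP; on them electronic energies in the gas phase, barriers from the separated molecules. At B3LYP-D3(BJ)/def2-SVP this step's barrier is 8.4 kcal/mol, at B3LYP-D3(BJ)/def2-TZVP 14.3 kcal/mol: a move by +5.9 kcal/mol. For that change the class's median is +5.5 kcal/mol over 299 steps computed alike; eight of ten lie between +4.3 kcal/mol and +6.6 kcal/mol; this step lies inside that span. For a next step of this class computed alike: add the class's median to the barrier at B3LYP-D3(BJ)/def2-SVP and allow for 1.2 kcal/mol: so near the sum came to the barrier at B3LYP-D3(BJ)/def2-TZVP in eight of ten or more of these steps. For this step too the sum came within the allowance: 13.9 kcal/mol, 0.4 kcal/mol from its barrier at B3LYP-D3(BJ)/def2-TZVP.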